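In `CO[C:2]1(C)[CH2:3][C:8](=O)[CH2:6]1>>CO[C:2](C)=[CH2:6].O=[C:8]=[CH2:3]`, C3-C2 breaks and C6-C8 breaks, while C3-C8 rises to a double bond and C2-C6 rises to a double bond. The step drawn here, read from left to right, is a [2+2] cycloreversion of a cyclobutanone to a ketene and an alkene. The reactant `CO[C:2]1(C)[CH2:3][C:8](=O)[CH2:6]1` is a four-membered ring ketone in which C8 is the carbonyl carbon, C3 and C6 are the methylene carbons on either side of it, and C2, across the ring from C8, is a quaternary carbon bearing a methoxy group and a methyl group. The ketene `[CH2:3]=[C:8]=O` is new in its cumulated unit: C8 now bears double bonds to its oxygen and to C3, which has become a terminal methylene. The alkene `[CH2:6]=[C:2](C)OC` has C2 double-bonded to C6, a terminal methylene as well, with the methoxy and methyl groups on C2. On geometries from B3LYP-D3(BJ)/def2-SVP throughout: electronic energies in the gas phase, with barriers from the reactant at its lowest located minimum. +6.3 kcal/mol: by so much this step's barrier moves from B3LYP-D3(BJ)/def2-SVP, 34.5 kcal/mol, to ωB97M-V/def2-TZVP, 40.8 kcal/mol. Computed alike, 53 steps of its class show a median move of +6.2 kcal/mol; eight of ten moves range from +4.2 kcal/mol to +8.8 kcal/mol: this step lies inside that span. The ωB97M-V/def2-TZVP barrier of a next step computed alike is estimated from its B3LYP-D3(BJ)/def2-SVP barrier by adding the class's median, and 2.6 kcal/mol is the allowance: no fewer than eight of ten counted steps lay within the allowance. Taken as it is, this step's barrier at B3LYP-D3(BJ)/def2-SVP misses the one at ωB97M-V/def2-TZVP by 6.3 kcal/mol; the sum with the median, 40.7 kcal/mol, is 0.1 kcal/mol off, within the allowance. This step belongs to the 53 steps counted.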